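`C=C[N:5]=[N+:3]=[N-:9].CCC[C:2]1=[CH:8]CCC1`

The reacting atoms of this pair carry different company. In the azide, N5 bears a vinyl group, N3 in the middle of the chain has a formal positive charge, and the terminal N9 has a formal negative charge and no substituent. In the alkene partner, the double bond C2-C8 lies within a five-membered carbon ring. C2 carries a propyl chain and a ring methylene, while C8 carries one hydrogen and a ring methylene. The step as drawn is `C=C[N:5]=[N+:3]=[N-:9].CCC[C:2]1=[CH:8]CCC1>>C=C[N:5]1[N:3]=[N:9][C@@H:8]2CCC[C@:2]12CCC`. The step drawn here, read from left to right, is a 1,3-dipolar cycloaddition of an azide to an alkene.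

Two bonds form, N5-C2 and N9-C8. C2-C8 drops to a single bond, and so does N5-N3. The drawn product therefore has a new five-membered ring of N5, N3, N9, C8 and C2, fused to the carbon ring along C2-C8, with the vinyl group still on N5 and the propyl chain still on C2. At the saddle point, the reacting atoms form a ring of five atoms.

The saddle point and the minima on both sides were optimised at B3LYP-D3(BJ)/def2-SVP, and every other level here is a single point on those structures. How high is the barrier at the level of the optimisation, and what reaction energy stands beside it? By how much does the barrier differ at each of the other levels? The level is B3LYP-D3(BJ)/def2-SVP in the gas phase, the energies are given in electronic energy and a barrier is counted from the separated molecules, unless something else is named.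

The calculation gives a barrier that comes to 11.7 kcal/mol above the separated molecules, in electronic energy at B3LYP-D3(BJ)/def2-SVP in the gas phase. For the step as a whole, it finds a -32.1 kcal/mol reaction energy between the separate, relaxed molecules of the two sides, in electronic energy at B3LYP-D3(BJ)/def2-SVP in the gas phase.

The next level to take up is M06-2X/def2-TZVP. Here the climb comes out as a barrier that comes to 21.3 kcal/mol above the separated molecules, in electronic energy at M06-2X/def2-TZVP//B3LYP-D3(BJ)/def2-SVP in the gas phase. Beside it stands a -31.8 kcal/mol reaction energy between the separate, relaxed molecules of the two sides, in electronic energy at M06-2X/def2-TZVP//B3LYP-D3(BJ)/def2-SVP in the gas phase. The shift can now be stated: going from B3LYP-D3(BJ)/def2-SVP to M06-2X/def2-TZVP//B3LYP-D3(BJ)/def2-SVP, in electronic energy in the gas phase, raises the barrier, counted from the separated molecules, by 9.6 kcal/mol.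

That leaves PBE0-D3(BJ)/def2-TZVP. The single point there yields a barrier that comes to 15.5 kcal/mol above the separated molecules, in electronic energy at PBE0-D3(BJ)/def2-TZVP//B3LYP-D3(BJ)/def2-SVP in the gas phase. For the two sides of the step, it yields a -34.5 kcal/mol reaction energy between the separate, relaxed molecules of the two sides, in electronic energy at PBE0-D3(BJ)/def2-TZVP//B3LYP-D3(BJ)/def2-SVP in the gas phase. The shift for this level completes the set: going from B3LYP-D3(BJ)/def2-SVP to PBE0-D3(BJ)/def2-TZVP//B3LYP-D3(BJ)/def2-SVP, in electronic energy in the gas phase, raises the barrier, counted from the separated molecules, by 3.8 kcal/mol.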